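Which bonds change when this nitrile imine becomes an azine, and how does the step stand within its class?

In the reactant `C1C[C:5]([CH3:7])=[C:4]([N-:3][N+:2]#[C:1]C2CC2)C1`, a cyclopropyl group sits on the nitrile carbon C1, and the methyl carbon C7 sits on the vinyl carbon C5, next to C4, which carries N3. The product is `C1C[C:5](=[CH2:7])/[C:4](=[N:3]\[N:2]=[CH:1]\C2CC2)C1`.

The step drawn here, read from left to right, is a [1,6] shift of hydrogen from a methyl group, cis to the dipole on the far carbon of the vinyl group, to the nitrile carbon of an N-vinyl nitrile imine, giving an azine. This shift is one of two rival steps of this nitrile imine, and this calculation does not show it to beat the other, ring closure to a 4H-pyrazole.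

The ring of the reactant has five members. In the reactant, C5-C4 is the double bond of that ring, N3 bears a formal negative charge and N2 a formal positive charge. C1 carries no hydrogen there, and C7 carries three, H7 among them. On the product side, H7-C1 is new and H7-C7 is gone: H7 passes from C7 to C1, which now bears the former H7, the cyclopropyl group and N2. C7 is left with two hydrogens as a methylene end, and C7-C5 rises to a double bond. C5-C4 drops to a single bond, and C4-N3 rises to a double bond. The formal charges on N3 and N2 are gone in the product. N2-C1, a triple bond in the reactant, is a double bond in the product.

Each reaction energy is taken between the reactant and the product, each at its lowest located minimum; the energies are electronic, in the gas phase; the geometries come from B3LYP-D3(BJ)/def2-SVP and stay the same at both levels. This step's reaction energy reads -22.4 kcal/mol at M06-2X/def2-TZVP and -25.7 kcal/mol at ωB97M-V/def2-TZVP; the shift is -3.3 kcal/mol. Over 99 counted steps of this class, the median shift is -3.7 kcal/mol and eight of ten fall between -5.1 kcal/mol and -2.9 kcal/mol; this step, one of those counted, lies inside that span. Given a further step of the class, the estimate of the reaction energy at ωB97M-V/def2-TZVP is the value at M06-2X/def2-TZVP less 3.7 kcal/mol, with a margin of 1.4 kcal/mol, that span's farthest reach from its median; the margin tells how well the one level can stand in for the other in this class, not how accurate either is. This step by the rule: -22.4 kcal/mol less 3.7 kcal/mol comes to -26.1 kcal/mol, against -25.7 kcal/mol at ωB97M-V/def2-TZVP; the difference, 0.4 kcal/mol, is inside the margin; if the 3.7 kcal/mol is left out, the gap comes to 3.3 kcal/mol.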